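`[CH:7]#[N+:1][CH2-:2].CCOC(=O)[CH:3]=[C:8](C)C`

Five alkenes meet one small partner and differ only in the group on C3: which quantity at the transition state changes along with the barrier?

Start with the drawing, here for the ethoxycarbonyl member: `[CH:7]#[N+:1][CH2-:2].CCOC(=O)[CH:3]=[C:8](C)C>>CCOC(=O)[C@H:3]1[CH:7]=[N:1][CH2:2][C:8]1(C)C`. The small molecule is `[CH:7]#[N+:1][CH2-:2]`, the same in all five. It is a chain of three heavy atoms: C7 at one end, triple-bonded to N1, then C2 at the other end, with N1 drawn positive and C2 drawn negative. The alkene has its double bond between C3 and C8. Two bonds form, C7-C3 and C2-C8, and C3-C8 drops to a single bond. Both ends of the chain end up on the alkene carbons. What comes out is `CCOC(=O)[C@H:3]1[CH:7]=[N:1][CH2:2][C:8]1(C)C`, a five-membered ring with one nitrogen and one carbon-nitrogen double bond in it. Walking round the ring: C3, C7, N1, C2, C8, and back to C3. The labels mean the same thing in every member, which saves me some bookkeeping.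

What stays fixed: C8 carries two methyl groups in every member, and C3 carries one hydrogen. What varies is the remaining group on C3, and that group sits directly on a reacting atom, next to where C7-C3 forms. C8 and C2 are one step further from it.

Sorting by the atom attached to C3 gives three sets. A carbonyl carbon stands on C3 in the ethoxycarbonyl member, `CCOC(=O)[CH:3]=[C:8](C)C`, and in the dimethylcarbamoyl member, `C[C:8](C)=[CH:3]C(=O)N(C)C`. The carbonyl carbon carries an ethoxy oxygen in the first of these and a nitrogen with two methyl groups in the second. A saturated carbon stands on C3 in the isobutyl member, `C[C:8](C)=[CH:3]CC(C)C`, and in the dimethoxymethyl member, `COC([CH:3]=[C:8](C)C)OC`. That carbon is a methylene in the isobutyl member and carries two methoxy oxygens in the dimethoxymethyl member. An oxygen stands on C3 in the phenoxy member, `C[C:8](C)=[CH:3]Oc1ccccc1`, and it links C3 to a benzene ring. The ethoxycarbonyl and dimethylcarbamoyl members each have an s-cis transition state: the oxygen of the carbonyl group lies on the same side of its bond to C3 as the double bond C3-C8.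

Do these three sets show up in the barriers? How high is each climb? From here on, unless something else is named, barriers are counted from the separated molecules and given in electronic energy, in the gas phase, at ωB97M-V/def2-TZVP//B3LYP-D3(BJ)/def2-SVP. Side by side, in rising order of the barrier in electronic energy above the separated molecules at ωB97M-V/def2-TZVP//B3LYP-D3(BJ)/def2-SVP in the gas phase: the dimethylcarbamoyl member, 7.8 kcal/mol, and the ethoxycarbonyl member, 7.9 kcal/mol, about the same; the dimethoxymethyl member, 10.0 kcal/mol; the phenoxy member, 11.9 kcal/mol, and the isobutyl member, 12.0 kcal/mol, about the same. The five values span a range of 4.2 kcal/mol between the lowest and the highest value of the barrier in electronic energy above the separated molecules at ωB97M-V/def2-TZVP//B3LYP-D3(BJ)/def2-SVP in the gas phase in the series.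

What about the whole step, from the separate molecules to the ring? The two members with a carbonyl carbon on C3 have a reaction energy of -72.5 kcal/mol in electronic energy between the separate, relaxed molecules of the two sides at ωB97M-V/def2-TZVP//B3LYP-D3(BJ)/def2-SVP in the gas phase for the ethoxycarbonyl member and a reaction energy of -73.2 kcal/mol in electronic energy between the separate, relaxed molecules of the two sides at ωB97M-V/def2-TZVP//B3LYP-D3(BJ)/def2-SVP in the gas phase for the dimethylcarbamoyl member. The two with a saturated carbon on C3 have a reaction energy of -73.5 kcal/mol in electronic energy between the separate, relaxed molecules of the two sides at ωB97M-V/def2-TZVP//B3LYP-D3(BJ)/def2-SVP in the gas phase for the isobutyl member and a reaction energy of -74.7 kcal/mol in electronic energy between the separate, relaxed molecules of the two sides at ωB97M-V/def2-TZVP//B3LYP-D3(BJ)/def2-SVP in the gas phase for the dimethoxymethyl member. The one with oxygen on C3 has a reaction energy of -72.2 kcal/mol in electronic energy between the separate, relaxed molecules of the two sides at ωB97M-V/def2-TZVP//B3LYP-D3(BJ)/def2-SVP in the gas phase for the phenoxy member.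

Now the geometry at the transition state, one new bond at a time. C7-C3 is the bond that reaches the carbon bearing the varied group. In rising order of the length of C7-C3 at the transition state: the dimethoxymethyl member, 2.38 Å, and the isobutyl member, 2.39 Å, about the same; the ethoxycarbonyl member, 2.46 Å, and the phenoxy member, 2.48 Å, and the dimethylcarbamoyl member, 2.49 Å, about the same.

Does the C7-C3 distance go along with the barrier?

Among the five members, in four of the five pairs that differ in both, the lower barrier in electronic energy above the separated molecules at ωB97M-V/def2-TZVP//B3LYP-D3(BJ)/def2-SVP in the gas phase goes with the longer C7-C3 distance at the transition state, in the other one with the shorter; in three further pairs the barrier differs though that distance does not.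

The other new bond, C2-C8, reaches the carbon with the two methyl groups. In rising order of the length of C2-C8 at the transition state: the dimethylcarbamoyl member, 2.31 Å; the phenoxy member, 2.35 Å, and the ethoxycarbonyl member, 2.37 Å, about the same; the isobutyl member, 2.45 Å; the dimethoxymethyl member, 2.51 Å.

Does the C2-C8 distance go along with the barrier?

Among the five members, in five of the seven pairs that differ in both, the lower barrier in electronic energy above the separated molecules at ωB97M-V/def2-TZVP//B3LYP-D3(BJ)/def2-SVP in the gas phase goes with the shorter C2-C8 distance at the transition state, in the other two with the longer: the two do not go one way together; in one further pair the barrier differs though that distance does not.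

Inside a single member the two distances can be read against each other. With a carbonyl carbon on C3, C2-C8 at the transition state of the ethoxycarbonyl member, 2.37 Å, is shorter than C7-C3, 2.46 Å, and C7-C3 at the transition state of the dimethylcarbamoyl member, 2.49 Å, is longer than C2-C8, 2.31 Å. With oxygen on C3, C7-C3 at the transition state of the phenoxy member, 2.48 Å, is longer than C2-C8, 2.35 Å. With a saturated carbon on C3, C2-C8 at the transition state of the dimethoxymethyl member, 2.51 Å, is longer than C7-C3, 2.38 Å, and C7-C3 at the transition state of the isobutyl member, 2.39 Å, is shorter than C2-C8, 2.45 Å.

That covers the distances; now the electrons. Bond orders are Wiberg bond orders in the IAO basis, at B3LYP-D3(BJ)/def2-SVP. How far have the two forming bonds come at the saddle point? On average the two forming bonds stand at 24% of their change in bond order at the transition state of the ethoxycarbonyl member, and on average the two forming bonds stand at 26% of their change in bond order at the transition state of the dimethylcarbamoyl member. On average the two forming bonds stand at 26% of their change in bond order at the transition state of the isobutyl member, and on average the two forming bonds stand at 24% of their change in bond order at the transition state of the dimethoxymethyl member. On average the two forming bonds stand at 27% of their change in bond order at the transition state of the phenoxy member. As for the place on the path, the transition state is early in all five members.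

How evenly do the two forming bonds share the change? In rising order of the synchronicity at the transition state: the dimethylcarbamoyl member, 0.83, and the ethoxycarbonyl member, 0.83, about the same; the phenoxy member, 0.93; the dimethoxymethyl member, 0.99, and the isobutyl member, 0.99, about the same. Three members get one more line in these notes. C7-C3 and C2-C8 are about equally far along at the transition state of the dimethoxymethyl member, and at the transition state of the isobutyl member, C7-C3 and C2-C8 are about equally far along. C2-C8 and C7-C3 are about equally far along at the transition state of the phenoxy member.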